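Notes on this ring closure. The forecaster could see the structures, the bonds that change, the level, the medium and what was asked; it could see no number of the calculation.

The step as drawn: `C1Cc2c([C@@H](C3CCCCC3)N1C(=O)C[N:3]([C@@H](CC(C)C)CO)CCC[CH2:6][Br:9])cccc2>>C1CC([C@H]2N(CCc3c2cccc3)C(=O)C[N+:3]2(CCC[CH2:6]2)[C@H](CO)CC(C)C)CCC1.[Br-:9]`

In kind, the step is a displacement of bromide by an amine of the same chain, which closes a ring.

Reading the drawing: N3 is a tertiary amine nitrogen. It carries the four-carbon chain, a branched carbon with the hydroxymethyl group, and a methylene next to the amide carbonyl. The chain's terminal carbon, C6, holds Br9. N3-C6 forms and C6-Br9 breaks. The cationic product holds a five-membered ring, and bromide is the anion.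

The forecaster reasoned that a neutral molecule would give a charge pair here, and that in the gas phase nothing would shelter that charge. It expected this to raise the barrier. The forecaster also reasoned that the tether would hold N3 near C6, which should lower the barrier relative to an intermolecular case. The forecaster thought the nearby carbonyl would reduce the nucleophilicity of the nitrogen somewhat. It thought the hydroxyl group could fold toward the departing bromide and stabilise it. The amide dipole could also stabilise the growing positive charge on nitrogen. The reactant might itself be folded and keep part of that benefit. The forecaster judged the barrier from these opposing effects and named one figure. For the geometry, the forecaster expected a late, product-like transition state with much ionic character. It reasoned that C6-Br9 should be strongly stretched and N3-C6 fairly short.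

OrbMol v2 (a neural network potential) gave both geometries and energies. The zero is the starting minimum, with gas-phase electronic energy.

For this closure the computation returns a 28.4 kcal/mol barrier. The blind guess of 24.0 kcal/mol for the barrier lies 4.4 kcal/mol under the calculated value. Next comes a reaction energy that comes to -0.4 kcal/mol between the minima at either end, where the products lie together as an ion pair. The barrier is that of a single starting conformer.

Now the bonds. The Wiberg bond orders stem from GFN2-xTB.

Take the carbon-bromine bond. The optimised structures have C6-Br9 at 1.96 Å at the start of the path, against C6-Br9 measuring 2.59 Å in the transition state. The forecast of 2.60 Å for C6-Br9 is 0.01 Å longer than the calculated value. The same structure carries a bond order of 0.48 for C6-Br9.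

Now the new carbon-nitrogen bond. The computed structures give N3-C6 measuring 1.52 Å at the product end of the path. Set beside that stand a bond order of 0.39 for N3-C6 at the saddle and N3-C6 measuring 1.97 Å in the transition state. The forecast of 2.05 Å for N3-C6 is 0.08 Å longer than the calculated value. The potential was fitted to ωB97M-V/def2-TZVPD.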